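Read off the drawing of `COC(=O)Oc1ccc[c:3]([O:7][C:6](SC)=[S:2])c1>>COC(=O)Oc1ccc[c:3]([S:2][C:6](SC)=[O:7])c1`, the groups at the reacting atoms are a benzene ring on C3 and a methylthio group on C6. As drawn, from left to right, this step is a 1,3 shift of an aryl group from oxygen to sulfur in O-aryl thiono compounds.

What is the molecule on the left, `COC(=O)Oc1ccc[c:3]([O:7][C:6](=[S:2])SC)c1`? It is a benzene ring with two oxygen substituents, meta to each other. One is a methyl carbonate group: a ring-bound oxygen, then a carbonyl carbon that bears a methoxy group. The other is O7, which joins the ring carbon C3 to C6. C6 is a thiocarbonyl carbon, double-bonded to S2 and single-bonded to O7 and to the sulfur of the methylthio group.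

What is the molecule on the right, `COC(=O)Oc1ccc[c:3]([S:2][C:6](=[O:7])SC)c1`? Here S2 joins C3 to C6. C6 is now a carbonyl carbon, double-bonded to O7 and single-bonded to two sulfur atoms, S2 and the sulfur of the methylthio group.

Which bonds are new, and which are gone? C3-S2 forms and C3-O7 breaks. O7-C6 rises to a double bond, and C6-S2 drops to a single bond.

What surrounds the atoms that change partners? The ring carbons on either side of C3 each carry a hydrogen. On the left, O7 has two carbon neighbours and S2 has one, C6. On the right, S2 has two carbon neighbours and O7 has one, C6.

All energies are electronic energies in the gas phase; reaction energies are differences between the reactant and the product, each at its lowest located minimum; both levels are run on one set of geometries, from B3LYP-D3(BJ)/def2-SVP. From B3LYP-D3(BJ)/def2-SVP to B3LYP-D3(BJ)/def2-TZVP this step's reaction energy goes from -13.1 kcal/mol to -15.5 kcal/mol; the shift is -2.4 kcal/mol. Within the class, over 253 counted steps, the shift has a median of -2.4 kcal/mol, eight of ten from -2.9 kcal/mol to -2.2 kcal/mol; this step is among those counted and lies inside that span. For a further step in this class, take 2.4 kcal/mol off the value at B3LYP-D3(BJ)/def2-SVP, and the result estimates that step's reaction energy at B3LYP-D3(BJ)/def2-TZVP, with a margin of 0.5 kcal/mol, as far as that span reaches from the median; that margin is on the change of level alone. Worked on this step, -13.1 kcal/mol less 2.4 kcal/mol makes -15.5 kcal/mol: the value at B3LYP-D3(BJ)/def2-TZVP, to the tenth; without the median shift the two values lie 2.4 kcal/mol apart.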